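`CC[C:7](C)=[N+:3]=[N-:1].O=C(C(F)(F)F)[CH:8]=[CH2:6]`

The ring in which everything happens has five atoms: C7, N3 and N1 from the diazo compound `CC[C:7](C)=[N+:3]=[N-:1]`, and C6 and C8 from the vinyl ketone `O=C(C(F)(F)F)[CH:8]=[CH2:6]`. In the diazo compound, C7 carries an ethyl and a methyl group and is double-bonded to N3, which bears the formal positive charge; N1 is the terminal nitrogen with the formal negative charge. In the ketone, C6 is the methylene end of the alkene, and C8 is the alkene carbon that holds the trifluoroacetyl group.

The product is `CC[C@:7]1(C)[N:3]=[N:1][CH2:6][C@@H:8]1C(=O)C(F)(F)F`, a ring of five atoms with two new stereocentres. Two bonds form. C7-C8 is a new bond between the two substituted carbons, and N1-C6 is a new bond between the terminal nitrogen and the methylene end. Inside the partners, C7-N3 drops to a single bond and C8-C6 drops to a single bond. The enone takes the s-cis shape at the transition state.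

That leaves the questions a chemist wants settled. How high is the climb? Where on the path does the top lie? How far has each new bond come at the start of the path, at the top, and at the product end? Is there a stop on the way?

Two conventions come before any value. For energies, unless something else is named, an energy here is an electronic energy at B3LYP-D3(BJ)/def2-SVP in the gas phase, and a barrier is counted from the complex of the two partners. For bonding, by bond order is meant the Wiberg bond order in the IAO basis, by charge the IAO charge.

Start at the reactant end and look at the two gaps that have to close, carbon to carbon and nitrogen to carbon. In the calculation, 3% into the stretch of the path in which the bonds change, the electronic energy at B3LYP-D3(BJ)/def2-SVP in the gas phase stands at 3.2 kcal/mol above the complex of the two partners; C7-C8 is 2.79 Å long (bond order 0.06), N1-C6 is 2.48 Å long (0.12).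

Next, look for the top of the profile. As computed, the transition state comes at 41% of the stretch of the path in which the bonds change, and judged by how far the bond changes have come, the transition state is early. The same two contacts are the thing to read there: 41% into the stretch of the path in which the bonds change, the electronic energy at B3LYP-D3(BJ)/def2-SVP in the gas phase stands at 9.3 kcal/mol above the complex of the two partners; C7-C8 is 2.42 Å long (bond order 0.25), N1-C6 is 2.01 Å long (0.45).

The height itself comes out as a barrier of 9.3 kcal/mol in electronic energy above the complex of the two partners at B3LYP-D3(BJ)/def2-SVP in the gas phase. A single-point energy on the same geometry yields a barrier of 9.3 kcal/mol in electronic energy above the complex of the two partners at ωB97M-V/def2-TZVP//B3LYP-D3(BJ)/def2-SVP in the gas phase.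

How does each new bond pace itself along the way? For the nitrogen contact, N1-C6 reaches half of its change at 47% of the stretch of the path in which the bonds change. For the carbon contact, C7-C8 reaches half of its change at 62% of that stretch.

Is there a resting place between the top and the ring? On that, the path runs in one stage.

Finally, go to the product end and check both ring-closing bonds once again, along with the energy now that the ring is drawn shut. Here 98% into the stretch of the path in which the bonds change, the electronic energy at B3LYP-D3(BJ)/def2-SVP in the gas phase stands at 17.6 kcal/mol below the complex of the two partners; C7-C8 is 1.75 Å long (bond order 0.83), N1-C6 is 1.49 Å long (0.97).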